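`CC(=O)[C@:2](C)([CH3:8])[Se@:1](C)=[O:6]`

Note to self: go through this one from the drawing outward. C2 is the carbon to look at: it carries an acetyl group, two methyl groups and Se1, and no hydrogen of its own. One of those methyl groups is C8, and H8 is one of its three hydrogens. Se1 sits next door with a methyl group of its own and a double bond to O6. The step as drawn: `CC(=O)[C@:2](C)([CH3:8])[Se@:1](C)=[O:6]>>CC(=O)[C:2](C)=[CH2:8].C[Se:1][OH:6]`. The step drawn here, read from left to right, is a selenoxide syn elimination.

On the right there are two molecules, `[CH2:8]=[C:2](C)C(C)=O` and `C[Se:1][OH:6]`. Reading across, H8 leaves C8 and ends up on O6, so H8-O6 forms and H8-C8 breaks. C2-Se1 breaks as well, which takes selenium off the carbon skeleton. C8-C2 rises to a double bond, and Se1-O6 drops to a single bond. The acetyl group, the other methyl group on C2 and the methyl group on Se1 stay where they are.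

Convention for later: the bond orders are of Wiberg's kind, in the IAO basis. Likewise, barriers are counted from the minimum at the reactant end of the path; unless something else is named they are given in electronic energy, in the gas phase, at B3LYP-D3(BJ)/def2-SVP. At the transition state the reacting atoms form a ring of five atoms, and the shape is s-trans: the oxygen of the non-reacting carbonyl group on C2 lies on the side of its bond to C2 away from the forming double bond C8-C2.

Going along the path from the reactant end, the bonds to watch are H8-O6, H8-C8 and C2-Se1. 50% into the stretch of the path in which the bonds change, the electronic energy at B3LYP-D3(BJ)/def2-SVP in the gas phase stands at 12.0 kcal/mol above the minimum at the reactant end of the path; H8-O6 is 1.56 Å long (bond order 0.19), H8-C8 is 1.16 Å long (0.73), C2-Se1 is 2.59 Å long (0.44). Where does the transition state lie? The transition state lies at 59% of the stretch of the path in which the bonds change. And how high is it? In the calculation that comes to a barrier of 13.4 kcal/mol in electronic energy above the minimum at the reactant end of the path at B3LYP-D3(BJ)/def2-SVP in the gas phase. Right beside it stands a barrier of 22.5 kcal/mol in electronic energy above the minimum at the reactant end of the path at ωB97M-V/def2-TZVP//B3LYP-D3(BJ)/def2-SVP in the gas phase.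

Do H8-C8 and H8-O6 change together, or one after the other? Along the path H8-C8 and H8-O6 change together. H8-C8 and H8-O6 are about equally far along at the transition state. Along the path the bonds change in one stage. How far have the bond changes come at the transition state? Judged by how far the bond changes have come at the transition state, 46% on average (under 40% early, over 60% late), the transition state is central; the per cent of the stretch says where it lies on the way, which is another measure.

Now H8 again, on the far side of the saddle point, with O6 and C8 as its neighbours. 75% into the stretch of the path in which the bonds change, the electronic energy at B3LYP-D3(BJ)/def2-SVP in the gas phase stands at 3.9 kcal/mol above the minimum at the reactant end of the path; H8-O6 is 1.01 Å long (bond order 0.73), H8-C8 is 1.69 Å long (0.14), C2-Se1 is 2.70 Å long (0.14). At 75% of that stretch the path is not yet at its end: the energy there lies 10.9 kcal/mol above the minimum at the product end of the path. The calculation gives a -7.0 kcal/mol reaction energy in electronic energy between the minima at the two ends of the path at B3LYP-D3(BJ)/def2-SVP in the gas phase.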